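In this case the structures come first: `C/[CH:4]=[S+:3]/[O-:9].FC(F)(F)[C:6]1=[CH:5]CCCC1>>C[C@H:4]1[S:3][O:9][C@@H:5]2CCCC[C@:6]12C(F)(F)F`. On the left, C4 bears a methyl group and one hydrogen and is joined by a double bond to S3, which carries a formal positive charge. S3 is also bonded to O9, which carries a formal negative charge. In the second partner, the double bond joins C6 and C5. C6 bears the trifluoromethyl group, and C5 bears one hydrogen. That double bond belongs to a six-membered ring. On the right, C4-C6 and O9-C5 are new bonds, so a ring of C4, S3, O9, C5 and C6 closes onto the six-membered ring. C4-S3 drops to a single bond, and C6-C5 drops to a single bond.

The step drawn here, read from left to right, is a 1,3-dipolar cycloaddition of a sulfine (a thiocarbonyl oxide) to an alkene. The group on the reacting carbon of the ring sits under the dipole's middle atom, and the ring that holds the reacting double bond points away from that atom.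

How high does this saddle point stand above the two partners? Does the number stay put when the same geometries are taken to other levels? What do continuum models of a solvent do to it? And where does the step end?

As a common basis, the level is ωB97M-V/def2-TZVP//B3LYP-D3(BJ)/def2-SVP in the gas phase and the energies are given in electronic energy, unless something else is named; a barrier is counted from the separated molecules. For this saddle point the calculation yields a 20.9 kcal/mol barrier in electronic energy above the separated molecules at ωB97M-V/def2-TZVP//B3LYP-D3(BJ)/def2-SVP in the gas phase. Beside that number stand the others: keeping the structures of the saddle point and of the minima on both sides as B3LYP-D3(BJ)/def2-SVP gave them, the barrier in electronic energy above the separated molecules in the gas phase is 8.6 kcal/mol at B3LYP-D3(BJ)/def2-SVP, 19.6 kcal/mol at B3LYP-D3(BJ)/def2-TZVP, 11.7 kcal/mol at M06-2X/6-31G(d), 8.6 kcal/mol at PBE0-D3(BJ)/def2-SVP and 20.9 kcal/mol at ωB97M-V/def2-TZVP.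

Each can then be set against the level that produced the geometries. One comparison keeps the functional and changes the basis set: in electronic energy in the gas phase, the change from B3LYP-D3(BJ)/def2-SVP to B3LYP-D3(BJ)/def2-TZVP//B3LYP-D3(BJ)/def2-SVP raises the barrier, counted from the separated molecules, by 11.0 kcal/mol. A second change of level comes next: in electronic energy in the gas phase, the change from B3LYP-D3(BJ)/def2-SVP to M06-2X/6-31G(d)//B3LYP-D3(BJ)/def2-SVP raises the barrier, counted from the separated molecules, by 3.1 kcal/mol. A third completes the series: in electronic energy in the gas phase, the change from B3LYP-D3(BJ)/def2-SVP to PBE0-D3(BJ)/def2-SVP//B3LYP-D3(BJ)/def2-SVP moves the barrier, counted from the separated molecules, by 0.0 kcal/mol, which counts as about the same.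

Solvent comes last, with two continuum treatments for each of two media. The first medium gives this pair: going from the gas phase to a conductor-like polarizable continuum model of acetonitrile at B3LYP-D3(BJ)/def2-SVP, in electronic energy, raises the barrier, counted from the separated molecules, by 2.8 kcal/mol, and going from the gas phase to the SMD (solvation model based on density) continuum model of acetonitrile at B3LYP-D3(BJ)/def2-SVP, in electronic energy, raises the barrier, counted from the separated molecules, by 2.4 kcal/mol. The second medium gives its own pair: going from the gas phase to a conductor-like polarizable continuum model of toluene at B3LYP-D3(BJ)/def2-SVP, in electronic energy, raises the barrier, counted from the separated molecules, by 1.5 kcal/mol, and going from the gas phase to the SMD (solvation model based on density) continuum model of toluene at B3LYP-D3(BJ)/def2-SVP, in electronic energy, raises the barrier, counted from the separated molecules, by 2.1 kcal/mol.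

What remains is the end of the path, the fused ring system on the right of the drawn reaction. The step shows a reaction energy of -26.2 kcal/mol in electronic energy between the minima at the two ends of the path at ωB97M-V/def2-TZVP//B3LYP-D3(BJ)/def2-SVP in the gas phase. The calculation gives a reaction energy of -31.6 kcal/mol in electronic energy between the minima at the two ends of the path at B3LYP-D3(BJ)/def2-SVP in the gas phase.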